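`C[C@H:3]1[CH:6]=[CH:9][CH2:2][N:7]=[N:4]1>>C/[CH:3]=[CH:6]\[CH:9]=[CH2:2].[N:7]#[N:4]`

`CC(C)(C)[C@@H:3]1[CH:6]=[CH:9][CH2:2][N:7]=[N:4]1>>CC(C)(C)/[CH:3]=[CH:6]\[CH:9]=[CH2:2].[N:7]#[N:4]`

The pair shown is made of two reactions of a single class: from left to right as drawn, a retro-Diels-Alder loss of dinitrogen from a 3,6-dihydropyridazine to a diene each time.

The methyl member and the tert-butyl member both have one molecule on the left-hand side and two on the right-hand side. The left-hand side is a six-membered ring of the atoms C3, C6, C9, C2, N7 and N4, with one double bond between C6 and C9 and another between N7 and N4. The right-hand side is an open-chain diene with the carbon chain C3, C6, C9, C2, and a molecule of dinitrogen made of N7 and N4. For both members, C3-N4 and C2-N7 break; these two bonds join the nitrogen atoms to carbon. C3-C6 and C9-C2 each rise to a double bond, and C6-C9 drops to a single bond. N7-N4 is a double bond on the left-hand side and a triple bond on the right-hand side. The one group that is changed is the substituent on C3: a methyl group in the methyl member, a tert-butyl group in the tert-butyl member. On the left-hand side this group sits on a ring carbon bonded to N4, C6 and one hydrogen, so it stands directly on an atom whose bonds change. On the right-hand side it sits on C3 as a doubly bonded end of the diene, cis to C9 across C3-C6.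

The four numbers rest on the structures optimised at B3LYP-D3(BJ)/def2-SVP; a reaction energy is, for both members, the difference between the separate, relaxed molecules of the two sides, left-hand side subtracted from right-hand side; the reaction energies compared are electronic ones, for the gas phase; a difference of 1.0 kcal/mol or less is too close to call; above that, the lower reaction energy is the more negative or less positive one.

The methyl member's reaction energy at B3LYP-D3(BJ)/def2-SVP amounts to -33.0 kcal/mol, the tert-butyl member's to -28.9 kcal/mol: a difference of 4.1 kcal/mol, and the methyl member lies lower.

The reaction energies at ωB97M-V/def2-TZVP are -37.3 kcal/mol (the methyl member) and -33.8 kcal/mol (the tert-butyl member); the two differ by 3.5 kcal/mol, with the methyl member the lower.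

The difference, the tert-butyl member's reaction energy less the methyl member's, is what a formal exchange would cost or give: the tert-butyl member's reaction forwards together with the methyl member's backwards.

Putting ωB97M-V/def2-TZVP in place of B3LYP-D3(BJ)/def2-SVP shifts the methyl member's reaction energy by -4.3 kcal/mol and the tert-butyl member's by -4.9 kcal/mol; the difference reads +4.1 kcal/mol at B3LYP-D3(BJ)/def2-SVP and +3.5 kcal/mol at ωB97M-V/def2-TZVP and so changes by 0.6 kcal/mol.

For this class the count runs over 315 pairs, which draw on 253 reactions: a pair's difference changes by a median of 0.5 kcal/mol, against 4.5 kcal/mol for a reaction energy alone, both as sizes; in eight pairs out of ten the change is 1.2 kcal/mol or less; a lower member can be named at B3LYP-D3(BJ)/def2-SVP in 240 pairs: at ωB97M-V/def2-TZVP the same member is lower in 201, the other in none, and the call is too close in 39; that count includes this pair.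

On a further pair from this class, estimate the difference at ωB97M-V/def2-TZVP by the one at B3LYP-D3(BJ)/def2-SVP; eight times out of ten the two lie within 1.2 kcal/mol; the ranking is kept in 201 of 240 ranked pairs; for a single reaction energy the median shift is 4.5 kcal/mol, two times the difference's 0.5 kcal/mol or more; the accuracy of either level is not what these counts test.

The rule, applied to this pair, misses by 0.6 kcal/mol, within the 1.2 kcal/mol allowed; the ranking is the same both times: the methyl member lies lower at B3LYP-D3(BJ)/def2-SVP and at ωB97M-V/def2-TZVP.

How often such an estimate holds was counted on some computed cases of the class; for further cases it may hold less often.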